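`Clc1ccc([CH2:8]/[CH:3]=[CH:6]\[CH:9]=[CH2:1])cc1`

A chlorophenyl ring sits on C8 of the reactant, with the chlorine para to the ring carbon that bears C8, and a terminal methylene group, C1, stands at the other end of the chain: `Clc1ccc([CH2:8]/[CH:3]=[CH:6]\[CH:9]=[CH2:1])cc1>>Clc1ccc(/[CH:8]=[CH:3]/[CH:6]=[CH:9]\[CH3:1])cc1`.

As drawn, from left to right, this step is a [1,5]-sigmatropic hydrogen shift.

What is the reactant? An open chain of five carbons, C8, C3, C6, C9 and C1, hangs on the benzene ring. C8 is a saturated carbon bonded to C3. C3-C6 is a double bond, drawn cis, C6-C9 is a single bond and C9-C1 is a terminal double bond. The chain therefore holds a conjugated diene.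

What sits on the reacting atoms? C8 bears the ring, H8 and one further hydrogen. C1 bears two hydrogens and is bonded to C9 alone among the carbons. C3, C6 and C9 carry one hydrogen each, and the chain has no other substituent. The chlorine stands on the ring, outside the reacting chain.

Which bonds change? H8-C8 breaks and H8-C1 forms, so one bond to hydrogen is lost at one end of the chain and a new one appears at the other. C3-C6 drops to a single bond and C9-C1 drops to a single bond. C8-C3 rises to a double bond and C6-C9 rises to a double bond.

What is new in the product? C1 is now a methyl group. C8 now bears one hydrogen, and the new C8-C3 double bond, drawn trans, stands directly on the chlorophenyl ring. The new C6-C9 double bond is drawn cis.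

Gas phase, electronic energies, barriers from the reactant at its lowest located minimum; the geometries come from B3LYP-D3(BJ)/def2-SVP. This step's barrier is 31.0 kcal/mol at B3LYP-D3(BJ)/def2-SVP and 32.6 kcal/mol at B3LYP-D3(BJ)/def2-TZVP: it moves by +1.6 kcal/mol. Eight of ten of the 502 steps of its class computed alike show a move between +0.7 kcal/mol and +1.9 kcal/mol, with a median of +1.4 kcal/mol: this step lies inside that span. A next step of this class computed alike: its barrier at B3LYP-D3(BJ)/def2-SVP plus the class's median, give or take 0.7 kcal/mol, is what to expect at B3LYP-D3(BJ)/def2-TZVP: it held in eight of ten or more of these steps. On this step itself 31.0 kcal/mol with the median added gives 32.4 kcal/mol, 0.2 kcal/mol from the 32.6 kcal/mol at B3LYP-D3(BJ)/def2-TZVP: within that allowance.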